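`COC(=O)[C:1](C#N)=[N+:4]=[N-:8].C=CC[CH:5]=[CH2:7]`

Two bonds have to be made in this step, C1-C5 and N8-C7. No bond has to break outright as drawn: C1-N4 drops to a single bond, and C5-C7 drops to a single bond. One partner is `COC(=O)[C:1](C#N)=[N+:4]=[N-:8]`, in which C1 carries a cyano group and an ester group and is joined to the chain of N4 and N8. As drawn, N4 bears a formal positive charge and N8 a formal negative charge. The other partner is `C=CC[CH:5]=[CH2:7]`, in which the terminal double bond between C5 and C7 reacts while the other double bond of the chain stays as it is. The new bond from C1 goes to C5, the carbon that carries the chain, and the new bond from N8 goes to the terminal carbon C7. The product `C=CC[C@H:5]1[C@@:1](C#N)(C(=O)OC)[N:4]=[N:8][CH2:7]1` has a five-membered ring of C1, N4, N8, C7 and C5, with N4 and N8 joined by a double bond and neutral. The cyano and ester groups both stand on C1, the allyl group stands on C5, and C1 and C5 are drawn as stereocentres.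

At the saddle point, the reacting atoms form a ring of five atoms. The saddle point and the minima on both sides were optimised at B3LYP-D3(BJ)/def2-SVP in the gas phase, and every other level named here is a single point on those structures. How high is the barrier at the level of the optimisation, what is the reaction energy there, and how far do these numbers differ from level to level? Energies are given in electronic energy at B3LYP-D3(BJ)/def2-SVP in the gas phase, unless something else is named, and a barrier is counted from the separated molecules. For the step itself, the calculation yields a barrier of 15.0 kcal/mol in electronic energy above the separated molecules at B3LYP-D3(BJ)/def2-SVP in the gas phase. Between the two sides stands a reaction energy in electronic energy between the separate, relaxed molecules of the two sides at B3LYP-D3(BJ)/def2-SVP in the gas phase that comes to -25.8 kcal/mol.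

The levels now come in turn. The first single point gives a barrier of 14.7 kcal/mol in electronic energy above the separated molecules at PBE0-D3(BJ)/def2-SVP//B3LYP-D3(BJ)/def2-SVP in the gas phase. For the two sides it has a reaction energy in electronic energy between the separate, relaxed molecules of the two sides at PBE0-D3(BJ)/def2-SVP//B3LYP-D3(BJ)/def2-SVP in the gas phase that comes to -33.5 kcal/mol. In electronic energy in the gas phase, the change from B3LYP-D3(BJ)/def2-SVP to PBE0-D3(BJ)/def2-SVP//B3LYP-D3(BJ)/def2-SVP moves the barrier, counted from the separated molecules, by 0.3 kcal/mol, which counts as about the same.

The next two single points take one functional with two basis sets. The first of this pair gives a barrier of 19.1 kcal/mol in electronic energy above the separated molecules at ωB97X-D/def2-SVP//B3LYP-D3(BJ)/def2-SVP in the gas phase. Its entry for the two sides is a reaction energy in electronic energy between the separate, relaxed molecules of the two sides at ωB97X-D/def2-SVP//B3LYP-D3(BJ)/def2-SVP in the gas phase that comes to -32.5 kcal/mol. In electronic energy in the gas phase, the change from B3LYP-D3(BJ)/def2-SVP to ωB97X-D/def2-SVP//B3LYP-D3(BJ)/def2-SVP raises the barrier, counted from the separated molecules, by 4.1 kcal/mol. The second of the pair gives a barrier of 20.5 kcal/mol in electronic energy above the separated molecules at ωB97X-D/6-311+G(d,p)//B3LYP-D3(BJ)/def2-SVP in the gas phase. Its entry for the two sides is a reaction energy in electronic energy between the separate, relaxed molecules of the two sides at ωB97X-D/6-311+G(d,p)//B3LYP-D3(BJ)/def2-SVP in the gas phase that comes to -30.3 kcal/mol. In electronic energy in the gas phase, the change from B3LYP-D3(BJ)/def2-SVP to ωB97X-D/6-311+G(d,p)//B3LYP-D3(BJ)/def2-SVP raises the barrier, counted from the separated molecules, by 5.5 kcal/mol.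

One single point remains. The saddle point there stands at a barrier of 21.2 kcal/mol in electronic energy above the separated molecules at ωB97M-V/def2-TZVP//B3LYP-D3(BJ)/def2-SVP in the gas phase. For the two sides the calculation has a reaction energy in electronic energy between the separate, relaxed molecules of the two sides at ωB97M-V/def2-TZVP//B3LYP-D3(BJ)/def2-SVP in the gas phase that comes to -30.8 kcal/mol. In electronic energy in the gas phase, the change from B3LYP-D3(BJ)/def2-SVP to ωB97M-V/def2-TZVP//B3LYP-D3(BJ)/def2-SVP raises the barrier, counted from the separated molecules, by 6.2 kcal/mol.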